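The groups around the reacting atoms can be read off the drawing: `C[C:4]1=[N+:3]([O-:9])CCC1.c1coc(C[C:1]#[CH:5])n1>>C[C@:4]12CCC[N:3]1[O:9][C:1](Cc1ncco1)=[CH:5]2`. On the left, C4 carries a methyl group and shares a five-membered ring with N3, which bears the formal positive charge and is bonded to O9, which bears the formal negative one. In the partner, C1 is the inner carbon of the triple bond and is tied through a methylene group to an oxazole ring, while C5 is the terminal carbon with its hydrogen. As drawn, from left to right, this step is a 1,3-dipolar cycloaddition of a nitrone to an alkyne. Two bonds form, C4-C5 and O9-C1, while C4-N3 drops to a single bond and C1-C5 to a double bond. A ring of five atoms closes, made of C4, N3, O9, C1 and C5.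

The forecaster reasoned that the methylene group would insulate the oxazole ring from the alkyne. It expected little frontier-orbital help for that reason. The forecaster argued that an alkyne would need more distortion of its linear triple bond than an alkene to reach the transition state. It reasoned that the methyl group on C4 would raise the barrier slightly. For the overall energy, the forecaster reasoned that an alkyne pi bond and the weak nitrone pi system would give way to two new single bonds. It expected less energy to be released than with an alkene because the product keeps a double bond in a ring, but this reasoning was mistaken, since addition to an alkyne generally releases more energy than addition to an alkene.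

How high is the climb, then? Here the level is ωB97M-V/def2-TZVP//B3LYP-D3(BJ)/def2-SVP in the gas phase, energies are told in electronic energy and a barrier is measured from the separated molecules, save where something else is named. The saddle point has a barrier that comes to 11.6 kcal/mol above the separated molecules, in electronic energy at ωB97M-V/def2-TZVP//B3LYP-D3(BJ)/def2-SVP in the gas phase. The blind forecast of 17.0 kcal/mol for the barrier in electronic energy above the separated molecules at ωB97M-V/def2-TZVP//B3LYP-D3(BJ)/def2-SVP in the gas phase turned out 5.4 kcal/mol too high.

The same saddle point can be quoted in other kinds of energy. The first correction yields a barrier that comes to 12.7 kcal/mol above the separated molecules, in electronic energy with zero-point energy at ωB97M-V/def2-TZVP//B3LYP-D3(BJ)/def2-SVP in the gas phase. Next comes a barrier that comes to 12.1 kcal/mol above the separated molecules, in enthalpy at ωB97M-V/def2-TZVP//B3LYP-D3(BJ)/def2-SVP in the gas phase. The free energy of activation is the difference in free energy between the saddle point and the starting molecules, taken at a stated standard state. On that scale the step shows a barrier that comes to 26.2 kcal/mol above the separated molecules, in free energy (harmonic, 1 atm) at ωB97M-V/def2-TZVP//B3LYP-D3(BJ)/def2-SVP in the gas phase. A different treatment of the soft vibrations yields a barrier that comes to 26.9 kcal/mol above the separated molecules, in free energy (low modes after Grimme, 1 atm) at ωB97M-V/def2-TZVP//B3LYP-D3(BJ)/def2-SVP in the gas phase. The change of standard state leaves two further values, a barrier that comes to 24.3 kcal/mol above the separated molecules, in free energy (harmonic, 1 M) at ωB97M-V/def2-TZVP//B3LYP-D3(BJ)/def2-SVP in the gas phase and a barrier that comes to 25.0 kcal/mol above the separated molecules, in free energy (low modes after Grimme, 1 M) at ωB97M-V/def2-TZVP//B3LYP-D3(BJ)/def2-SVP in the gas phase.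

The functional and basis set can be varied as well, with the geometries left untouched. Level after level on the same structures (the saddle point and the minima on both sides, from B3LYP-D3(BJ)/def2-SVP), the barrier in electronic energy above the separated molecules in the gas phase reads 6.2 kcal/mol at B3LYP-D3(BJ)/def2-SVP, 15.5 kcal/mol at B3LYP/6-31G(d), 13.0 kcal/mol at ωB97X-D/6-311+G(d,p), 14.8 kcal/mol at ωB97X-D/def2-TZVP and 11.6 kcal/mol at ωB97M-V/def2-TZVP. Each of three entries can also be stated as a shift. Set against B3LYP-D3(BJ)/def2-SVP, B3LYP/6-31G(d)//B3LYP-D3(BJ)/def2-SVP raises the barrier, counted from the separated molecules, by 9.3 kcal/mol; both barriers are in electronic energy in the gas phase. Likewise, set against B3LYP-D3(BJ)/def2-SVP, ωB97X-D/6-311+G(d,p)//B3LYP-D3(BJ)/def2-SVP raises the barrier, counted from the separated molecules, by 6.8 kcal/mol; both barriers are in electronic energy in the gas phase. In the same way, set against B3LYP-D3(BJ)/def2-SVP, ωB97X-D/def2-TZVP//B3LYP-D3(BJ)/def2-SVP raises the barrier, counted from the separated molecules, by 8.6 kcal/mol; both barriers are in electronic energy in the gas phase.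

The step leads to the bicyclic product. The path has a -40.3 kcal/mol reaction energy between the minima at the two ends of the path, in electronic energy at ωB97M-V/def2-TZVP//B3LYP-D3(BJ)/def2-SVP in the gas phase. The geometry's own method gives a -36.4 kcal/mol reaction energy between the minima at the two ends of the path, in electronic energy at B3LYP-D3(BJ)/def2-SVP in the gas phase. The step also has a -50.4 kcal/mol reaction energy between the separate, relaxed molecules of the two sides, in electronic energy at ωB97M-V/def2-TZVP//B3LYP-D3(BJ)/def2-SVP in the gas phase. The blind forecast of -38.0 kcal/mol for the reaction energy in electronic energy between the separate, relaxed molecules of the two sides at ωB97M-V/def2-TZVP//B3LYP-D3(BJ)/def2-SVP in the gas phase turned out 12.4 kcal/mol too high.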